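The forecaster saw the structures, the list of bonds that change, the level of theory and the medium; it saw no energy, no distance and no charge from the calculation. The step, as drawn, is `N[CH:3](C[CH:5]=[O:6])[NH2:4]>>[H]/[N:4]=[C:3](\N)C[CH2:5][OH:6]`. On the left, C3 carries two amino groups, one of them built on N4, along with the hydrogen H3 and a methylene link to C5. C5 is the aldehyde carbon, with its oxygen O6, and H4 is one of the hydrogens bonded to N4. On the right, the former H3 is bonded to C5 and the former H4 to O6, while C3 keeps its other amino group and the methylene link. So C3-H3 and N4-H4 break, C5-H3 and O6-H4 form, C3-N4 rises to a double bond and C5-O6 drops to a single bond. The reacting atoms C3, H3, C5, O6, H4 and N4 form a ring of six atoms at the transition state.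

From this drawing the forecaster reasoned that H3 would leave C3 as a hydride-like particle, while H4 would go to O6 as a proton. The two amino groups on C3 should make H3 very hydridic, and the lone pair on N4 should push electrons into the breaking C3-H3 bond. The aldehyde should be a good acceptor of the hydride, and its oxygen should be a good acceptor of the proton. The forecaster expected the step to release energy clearly, so it concluded that the transition state would be early. Coupled motion of the two hydrogens should keep the barrier under that of either shift alone. The forecaster expected a real cost all the same, because a six-membered cyclic transfer would need a compressed geometry and partial breaking of two strong bonds. It judged that strong donor help would trim that cost somewhat. For the proton, the forecaster expected N4-H4 to be moderately stretched at the transition state, and it expected O6-H4 to be still long.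

Now the energies. Unless something else is named, an energy here is an electronic energy at ωB97M-V/def2-TZVP on geometries from B3LYP-D3(BJ)/def2-SVP in the gas phase, and a barrier is counted from the minimum at the reactant end of the path. The step as a whole comes with a -6.7 kcal/mol reaction energy in electronic energy between the minima at the two ends of the path at ωB97M-V/def2-TZVP//B3LYP-D3(BJ)/def2-SVP in the gas phase. The climb comes out as a barrier in electronic energy above the minimum at the reactant end of the path at ωB97M-V/def2-TZVP//B3LYP-D3(BJ)/def2-SVP in the gas phase that comes to 51.1 kcal/mol. The blind forecast of 27.0 kcal/mol for the barrier in electronic energy above the minimum at the reactant end of the path at ωB97M-V/def2-TZVP//B3LYP-D3(BJ)/def2-SVP in the gas phase was 24.1 kcal/mol too low.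

H4 is the next thing to look at. N4-H4 runs from an N4-H4 distance of 1.02 Å at the reactant end of the path to an N4-H4 distance of 1.04 Å at the transition state. The forecast of 1.15 Å for N4-H4 was 0.11 Å too long. The new O6-H4 bond comes to an O6-H4 distance of 0.98 Å at the product end of the path, and the distance to hold beside it is an O6-H4 distance of 1.86 Å at the transition state. The forecast of 1.35 Å for O6-H4 was 0.51 Å too short.

The other moving hydrogen is H3. C3-H3 goes from a C3-H3 distance of 1.11 Å at the reactant end of the path to a C3-H3 distance of 1.68 Å at the transition state. For C5-H3 the calculation has a C5-H3 distance of 1.49 Å and a C5-H3 distance of 1.11 Å at the product end of the path.

Bond orders and charges come next. By bond order is meant the Wiberg bond order in the IAO basis, by charge the IAO charge, at B3LYP-D3(BJ)/def2-SVP. The computed structure has a C3-H3 bond order of 0.32 at the transition state and an N4-H4 bond order of 0.81. The two new bonds show a C5-H3 bond order of 0.46 and an O6-H4 bond order of 0.09. The carbon-nitrogen and carbon-oxygen bonds of the ring show a C3-N4 bond order of 1.26 and a C5-O6 bond order of 1.52. H3 has a charge of 0.10 e on H3 at the reactant end of the path and then a charge of -0.11 e on H3 at the transition state. O6 carries a charge of -0.39 e on O6 at the reactant end of the path and then a charge of -0.54 e on O6 at the transition state. Along the path the bonds change in one stage.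

The last thing to ask is how far each bond has come. C3-H3 has covered 66% of the way to its product bond order at the transition state, and C5-H3 has covered 49% of the way to its product bond order. N4-H4 has covered 11% of the way to its product bond order, and O6-H4 has covered 9% of the way to its product bond order. On average the four forming and breaking bonds stand at 34% of their change in bond order. The blind forecast that the transition state would be early holds: the saddle point is early.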